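How far does the barrier of a step like this one depend on how it is calculated, and what do I allow for on the next one?

Good question, and the place to begin is the drawing: `C[N-:1][N+:3]#[C:4]C(F)(F)F.CC[C:9]#[C:8]C>>CC[c:9]1[n:1](C)[n:3][c:4](C(F)(F)F)[c:8]1C`. As drawn, from left to right, this step is a 1,3-dipolar cycloaddition of a nitrile imine to an alkyne.

Look at what stands on each reacting atom. The nitrile imine is a chain of three atoms. At one end, N1 carries a methyl group and the formal negative charge. In the middle, N3 carries the formal positive charge and has no substituent. At the other end, C4 carries a trifluoromethyl group and is joined to N3 by a triple bond.

In the alkyne, C8 and C9 are the two ends of the triple bond. C8 carries a methyl group and C9 an ethyl group. The two ends of this alkyne differ, and so do the two ends of the nitrile imine, so the drawing has to say which end meets which.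

It says this through the two bonds that form. C4-C8 joins the carbon with the trifluoromethyl group to the alkyne carbon with the methyl group. N1-C9 joins the nitrogen with the methyl group to the alkyne carbon with the ethyl group. N3 gains no new partner, and no bond breaks.

What is new in the product is a five-membered ring of C9, N1, N3, C4 and C8, with its two nitrogens side by side. The triple bonds C4-N3 and C8-C9 of the reactants are now ring bonds, and the two formal charges are gone.

The geometries come from B3LYP-D3(BJ)/def2-SVP; the barriers, electronic energies in the gas phase, count from the separated molecules. At M06-2X/def2-TZVP this step's barrier is 12.1 kcal/mol, at ωB97M-V/def2-TZVP 10.2 kcal/mol: a move by -1.9 kcal/mol. For that change the class's median is -1.5 kcal/mol over 108 steps computed alike; eight of ten lie between -2.1 kcal/mol and -1.1 kcal/mol; this step lies inside that span. For a next step of this class computed alike: add the class's median to the barrier at M06-2X/def2-TZVP and allow for 0.6 kcal/mol: in eight of ten or more of these steps the sum lay that near the barrier at ωB97M-V/def2-TZVP. This step's own sum, 10.6 kcal/mol, misses its barrier at ωB97M-V/def2-TZVP by 0.4 kcal/mol: within the allowance; with nothing added the two barriers lie 1.9 kcal/mol apart; this step is itself among the 108 steps counted.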